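The problem as set: for the reaction `[H]/N=[CH:4]\[CH:5]=C.N[NH:3]O>>C=[CH2:5].[H]/N=[CH:4]\[N:3](N)O`, how high is the barrier, and what is the reaction energy? The convention in which both are wanted comes next. The RGD1 data set gives the saddle point and the energies: electronic energies at B3LYP-D3/TZVP in the gas phase, each side as the set optimised it, each molecule on its own. Ours, on the set's geometries, are the bond orders (Wiberg, IAO basis) and the IAO charges, at B3LYP-D3(BJ)/def2-SVP. The set assigned the saddle point to this reaction with a trained classifier, and it reports no path followed from it at a DFT level.

The solution begins with the drawn structures. In the reactant `[H]/N=[CH:4]\[CH:5]=C`, C4 is the imine carbon and C5 is the adjoining carbon of the vinyl group. In `N[NH:3]O`, N3 bears H3, an amino group and a hydroxyl group. In the products, N3-C4 is a new bond and H3-C5 is a new bond, while N3-H3 is lost and C4-C5 is lost; the vinyl fragment is now `C=C`. The four reacting atoms form a ring of four atoms at the transition state.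

What barrier would such a ring demand? The forecaster reasoned that a four-membered array is electronically poorly matched and should be costly. It thought that the imine carbon would welcome the lone pair of N3, and that this polar assistance should ease the cost somewhat. The forecaster judged the two sides to be close in energy, so it expected the ring alone to set the barrier. For the geometry, the forecaster pictured C4-C5 as stretched beyond a single bond but not severed. It expected N3-C4 to be somewhat shorter than that, since the lone pair should engage the imine carbon early.

For the climb, the calculation gives a 73.9 kcal/mol barrier above the separate reactants. On this height: the blind forecast of 48.0 kcal/mol for the barrier was 25.9 kcal/mol too low. The balance between the two sides is a -0.6 kcal/mol reaction energy. The way back meets a reverse barrier of 74.5 kcal/mol above the separate products.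

The remaining question is the geometry of the ring. The optimised saddle point shows 1.59 Å for H3-C5 and 1.61 Å for N3-C4 and 1.16 Å for N3-H3 and 2.09 Å for C4-C5 at the transition state. The forecast of 1.95 Å for N3-C4 was 0.34 Å too long. For the breaking carbon-carbon bond, the forecast of 2.08 Å for C4-C5 was 0.01 Å too short, which counts as a hit. As to how far these two have come: N3-C4 has made 65% of its change in bond order, and C4-C5 has made 64% of its change in bond order.

In short: a barrier of 73.9 kcal/mol above the separate reactants at B3LYP-D3/TZVP; a reaction energy of -0.6 kcal/mol at B3LYP-D3/TZVP.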